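Study notes, one step, as drawn: `C/[C:6](C1CC1)=[S+:3]\[O-:8].FC(F)(F)[C:9]#[CH:7]>>C[C@:6]1(C2CC2)[S:3][O:8][C:9](C(F)(F)F)=[CH:7]1`.

The forecaster pictured the sulfine as a three-atom dipole that uses C6 and O8 as its two ends. As drawn, from left to right, this step is a 1,3-dipolar cycloaddition of a sulfine (a thiocarbonyl oxide) to an alkyne. Partner A is `C/[C:6](=[S+:3]\[O-:8])C1CC1`, which bears S3, C6 and O8, and partner B is `[CH:7]#[C:9]C(F)(F)F`, which bears C7 and C9.

Reading the structures before anything else. C6 carries a methyl group and a cyclopropyl group, C7 carries one hydrogen, and C9 carries the trifluoromethyl group. Two bonds form: C6-C7 and O8-C9. As drawn, C6-S3 drops to a single bond and C7-C9 goes from a triple to a double bond. S3 has the formal positive charge and O8 the formal negative charge in partner A, and neither charge is drawn in the product. The drawn product has a ring of five atoms: C6, S3, O8, C9 and C7. C6 ends up as a quaternary carbon, bonded to the methyl group, the cyclopropyl group, S3 and C7.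

Back to the forecaster's line of thought. The forecaster reasoned that the trifluoromethyl group would polarise the alkyne and leave C7 as the better acceptor for C6. It reasoned that negative character building on C9 would be stabilised by that same group. The forecaster expected the methyl and cyclopropyl groups to raise the nucleophilicity of C6. The forecaster concluded that C6-C7 would be considerably more advanced than O8-C9 at the transition state. On the energy side, the forecaster reasoned that a reactive sulfine and an activated alkyne would help the step along. It expected the quaternary centre at C6 to work against them. From that balance the forecaster guessed a figure for the electronic barrier above the complex. The forecaster expected a strongly exothermic step, with two new single bonds gained and a weak carbon-sulfur pi bond given up. That exothermicity should pull the saddle toward the reactant side. The forecaster concluded that the transition state would still be central overall.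

Now the computed picture, item by item, starting with the overall shape of the step. The path has a single stage.

Geometry next. The optimised saddle point has a C6-C7 distance of 2.30 Å at the transition state. The forecast of 2.15 Å for C6-C7 came out 0.15 Å too short, which counts as a hit. At the oxygen end of the ring, the same structure has an O8-C9 distance of 2.05 Å. The forecast of 2.50 Å for O8-C9 came out 0.45 Å too long. The finished ring has a C6-C7 distance of 1.51 Å at the product end of the path and an O8-C9 distance of 1.35 Å.

A note on terms before the bond orders: the charges are IAO charges and the bond orders are of Wiberg's kind, in the IAO basis, at B3LYP-D3(BJ)/def2-SVP. The two new contacts carry a C6-C7 bond order of 0.31 at the transition state and an O8-C9 bond order of 0.32. The three bonds already present in the partners stand at a C6-S3 bond order of 1.29, a C7-C9 bond order of 2.49 and an S3-O8 bond order of 1.13. As for progress along the step, C6-C7 has made 30% of its change in bond order, and O8-C9 has made 29% of its change in bond order. The two forming bonds have made 30% of their change in bond order on average, with a synchronicity of 0.97 at the transition state. The two bonds are thus more evenly advanced than forecast, without the considerable lead expected for C6-C7. The blind forecast that the transition state would be central does not hold: this is an early transition state.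

Electrons now. The frontier orbitals of the two partners come out as the HOMO of partner A at -6.3 eV at B3LYP-D3(BJ)/def2-SVP and the LUMO of partner B at -0.3 eV at B3LYP-D3(BJ)/def2-SVP. The gap from the HOMO of partner B to the LUMO of partner A at B3LYP-D3(BJ)/def2-SVP, 7.1 eV, is larger than the gap from the HOMO of partner A to the LUMO of partner B at B3LYP-D3(BJ)/def2-SVP, 6.0 eV. In the calculation, partner A has given up 0.07 e of charge at the transition state, and partner B has taken up 0.07 e of charge at the transition state.

On to the energies, with the convention written down once for my later self: unless something else is named, an energy here is an electronic energy at ωB97M-V/def2-TZVP on geometries from B3LYP-D3(BJ)/def2-SVP in the gas phase, and a barrier is counted from the complex of the two partners. Over the whole step the calculation has a reaction energy of -49.8 kcal/mol in electronic energy between the minima at the two ends of the path at ωB97M-V/def2-TZVP//B3LYP-D3(BJ)/def2-SVP in the gas phase. A first figure for the climb is a 17.0 kcal/mol barrier in electronic energy above the complex of the two partners at B3LYP-D3(BJ)/def2-SVP in the gas phase. Splitting the climb into what each partner pays and what they get back: the 14.0 kcal/mol of electronic energy to distort partner A, the 10.4 kcal/mol of electronic energy to distort partner B and the electronic interaction energy of -12.9 kcal/mol between them add up to the barrier of 11.5 kcal/mol in electronic energy above the separated molecules at B3LYP-D3(BJ)/def2-SVP in the gas phase. The depth of the complex is no sharp number here: in a double-zeta basis close partners borrow each other's basis functions, and that lowers both the complex and the transition state by a few kcal/mol against the separated molecules. The electronic distortion energy of partner B at B3LYP-D3(BJ)/def2-SVP in the gas phase, 10.4 kcal/mol, is smaller than that of partner A, 14.0 kcal/mol.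

Last item, the height of the saddle point itself, which stands at a 23.8 kcal/mol barrier in electronic energy above the complex of the two partners at ωB97M-V/def2-TZVP//B3LYP-D3(BJ)/def2-SVP in the gas phase. The blind forecast of 18.0 kcal/mol for the barrier in electronic energy above the complex of the two partners at ωB97M-V/def2-TZVP//B3LYP-D3(BJ)/def2-SVP in the gas phase came out 5.8 kcal/mol too low.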